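Let us start with what is drawn. The reactant is `CN(C=O)C(C)(N)O`, and with labels it is `C[N:9]([CH:7]=[O:4])[C:10](N)([OH:3])[CH3:1]`. N9 stands in the middle and carries three carbons: a methyl group of its own, the formyl carbon C7 with its oxygen O4, and the tetrahedral carbon C10. On C10 we find an amino group, the hydroxyl oxygen O3 with its hydrogen H3, and the methyl carbon C1. The product is `C[N:9]([CH:7]([OH:4])[CH3:1])[C:10](N)=[O:3]`. Reading one against the other, the bond C1-C10 breaks and the bond C7-C1 forms, so the methyl group moves from one neighbour of N9 to the other. The bond O3-H3 breaks and the bond O4-H3 forms, so the hydrogen passes from one oxygen to the other. C10-O3 rises to a double bond, and C7-O4 drops to a single bond. The reacting atoms at the transition state form a ring of six atoms: C1, C10, O3, H3, O4 and C7.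

What would one expect from the drawing alone? The forecaster reasoned that a methyl group is a poor migrating group, that it could not support a bridged arrangement between two carbons. It thought that C1-C10 would therefore have to stretch before any bonding to C7 developed. The forecaster expected the barrier to be costly, since the bridge over N9 should be awkward and the methyl carbon should carry carbanion character against a cationic C10. The forecaster judged that the transition state should sit midway, since breaking would be advanced while making would only have begun. The transfer of H3 was expected to trail the carbon shift and finish beyond the top, so the forecaster pictured a path in two stages.

Now we walk the path. Two conventions go on the board: by bond order is meant the Wiberg bond order in the IAO basis, and unless something else is named, an energy here is an electronic energy at B3LYP-D3(BJ)/def2-SVP in the gas phase, and a barrier is counted from the minimum at the reactant end of the path.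

We look at the methyl carbon between its two partners and at H3 between its two oxygens. On the way to the top, at 23% of the stretch of the path in which the bonds change the electronic energy at B3LYP-D3(BJ)/def2-SVP in the gas phase is 68.7 kcal/mol above the minimum at the reactant end of the path, with C7-C1 at 2.39 Å (bond order 0.11), O4-H3 at 1.73 Å (0.11), C1-C10 at 2.15 Å (0.56), O3-H3 at 0.99 Å (0.74).

Where is the top itself? In the calculation the transition state lies at 39% of the stretch of the path in which the bonds change. The climb comes out as a barrier of 73.9 kcal/mol in electronic energy above the minimum at the reactant end of the path at B3LYP-D3(BJ)/def2-SVP in the gas phase. A single point on the same geometry yields a barrier of 76.4 kcal/mol in electronic energy above the minimum at the reactant end of the path at ωB97M-V/def2-TZVP//B3LYP-D3(BJ)/def2-SVP in the gas phase. On the height, the blind forecast of 55.0 kcal/mol for the barrier in electronic energy above the minimum at the reactant end of the path at B3LYP-D3(BJ)/def2-SVP in the gas phase lies 18.9 kcal/mol under the calculated value. The blind forecast that the transition state would be central does not hold: judged by how far the bond changes have come, the transition state is early.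

Beyond the top the thing to watch is again C1 between C10 and C7, and whether H3 still stands on O3. There, at 50% of the stretch of the path in which the bonds change the electronic energy at B3LYP-D3(BJ)/def2-SVP in the gas phase is 71.3 kcal/mol above the minimum at the reactant end of the path, with C7-C1 at 2.19 Å (bond order 0.50), O4-H3 at 1.59 Å (0.19), C1-C10 at 2.39 Å (0.13), O3-H3 at 1.04 Å (0.65).

What of the hydrogen against the carbon skeleton? The computed bond orders say that along the path O3-H3 lags behind C1-C10, and along the path O3-H3 and O4-H3 change together. To place the hydrogen on the path, O3-H3 reaches half of its change at 76% of the stretch of the path in which the bonds change.

That leaves two matters on the board. For the two carbon-carbon bonds, the blind forecast that C1-C10 would change before C7-C1 along the path has the numbers leaning in its favour: the bond orders put C1-C10 ahead, though its lead is not wide enough on every measure for a firm call. As to the overall shape of the path, the forecast that the path would run in two stages does not hold: the path runs in one stage.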